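`C/[CH:6]=[N+:2](/C)[O-:3].C1COC(C[C:7]#[CH:5])O1`

Study notes, for later me. Start with the ring where the bonds change: five atoms, C6, N2 and O3 from one molecule, C5 and C7 from the other. The reaction as drawn: `C/[CH:6]=[N+:2](/C)[O-:3].C1COC(C[C:7]#[CH:5])O1>>C[C@@H:6]1[N:2](C)[O:3][C:7](CC2OCCO2)=[CH:5]1`. The step drawn here, read from left to right, is a 1,3-dipolar cycloaddition of a nitrone to an alkyne.

One molecule is `C/[CH:6]=[N+:2](/C)[O-:3]`. C6 carries a methyl group and a hydrogen and is double-bonded to N2. N2 carries the formal plus charge and a methyl group of its own. O3 is bonded to N2 and carries the formal minus charge. The other molecule is `C1COC(C[C:7]#[CH:5])O1`. C5 is the terminal carbon of the triple bond and holds a hydrogen. C7 is the inner carbon, and it bears a methylene group that leads to a five-membered ring with two oxygens.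

Two bonds form: C6-C5 and O3-C7. Reading the drawn product, C6-N2 drops to a single bond, and C5-C7 goes from a triple bond to a double bond. The product ring runs C6, N2, O3, C7, C5 and back to C6, and the formal charges on N2 and O3 are gone from the drawing. C6 still has its methyl group, N2 has its methyl group, and C7 has the methylene group with its ring.

What stays open is how high the path climbs and where on it the transition state stands.

Conventions for what comes next: the level is B3LYP-D3(BJ)/def2-SVP in the gas phase, the energies are given in electronic energy and a barrier is counted from the complex of the two partners, unless something else is named. Bond orders are Wiberg bond orders in the IAO basis and charges are IAO charges.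

The atoms to watch are C6 with C5, and O3 with C7. At 1% of the stretch of the path in which the bonds change, the electronic energy at B3LYP-D3(BJ)/def2-SVP in the gas phase is 9.8 kcal/mol above the complex of the two partners, with C6-C5 at 2.63 Å (bond order 0.05), O3-C7 at 2.53 Å (0.05).

How high does the path climb from the complex? The calculation puts its top at a barrier of 19.9 kcal/mol in electronic energy above the complex of the two partners at B3LYP-D3(BJ)/def2-SVP in the gas phase. Beside that stands a barrier of 22.3 kcal/mol in electronic energy above the complex of the two partners at ωB97M-V/def2-TZVP//B3LYP-D3(BJ)/def2-SVP in the gas phase.

Where on the path does the transition state lie? 38% of the stretch of the path in which the bonds change lies before the transition state. Judged by how far the bond changes have come at the transition state, 32% on average (under 40% early, over 60% late), the transition state is early; the per cent of the stretch says where it lies on the way, which is another measure. The path has a single stage.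

The atoms to look at again are C6 with C5, and O3 with C7. At 76% of the stretch of the path in which the bonds change, the electronic energy at B3LYP-D3(BJ)/def2-SVP in the gas phase is 4.7 kcal/mol below the complex of the two partners, with C6-C5 at 1.70 Å (bond order 0.86), O3-C7 at 1.78 Å (0.72). The path goes on beyond the point at 76% of that stretch: the energy there is still 31.7 kcal/mol above the minimum at the product end of the path. The step as a whole has a reaction energy that comes to -36.4 kcal/mol in electronic energy between the minima at the two ends of the path at B3LYP-D3(BJ)/def2-SVP in the gas phase.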